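`CC(=O)OCC1(COC(C)=O)C[C:4](=[O+:8][O-:6])C1`

The reactant is built on a four-membered carbon ring. One ring carbon carries two methylene arms, each ending in an acetate ester, and the ring carbon across from it, C4, carries the reacting group. C4 is bonded to two ring methylene carbons and, by a double bond, to O8. O8 bears a formal positive charge and is bonded onward to the terminal oxygen O6, which bears a formal negative charge. The ester groups therefore stand on the far side of the ring from the reacting atoms.

The change as drawn is `CC(=O)OCC1(COC(C)=O)C[C:4](=[O+:8][O-:6])C1>>CC(=O)OCC1(COC(C)=O)C[C:4]2(C1)[O:8][O:6]2`. As drawn, from left to right, this step is a closure of a carbonyl oxide to a dioxirane. C4-O6 is the new bond, and C4-O8 drops to a single bond. The product holds a three-membered ring of one carbon and two oxygens, joined in spiro fashion to the four-membered carbon ring.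

How high is the barrier to this closure? And is that height a single number, or does it change with the place where the count begins and with the level that supplies the energies? Every figure that comes next belongs to one and the same saddle point.

The setting, unless another is named: electronic energy, ωB97M-V/def2-TZVP//B3LYP-D3(BJ)/def2-SVP, the gas phase, with a barrier measured from the reactant at its lowest located minimum. In this setting the closure has an 18.6 kcal/mol barrier at ωB97M-V/def2-TZVP//B3LYP-D3(BJ)/def2-SVP in the gas phase, in electronic energy, above the reactant at its lowest located minimum.

Where else can the count begin? The path through the saddle point ends on its reactant side in a minimum, and that minimum is a starting point of its own. Counted this way, the closure has a 17.5 kcal/mol barrier at ωB97M-V/def2-TZVP//B3LYP-D3(BJ)/def2-SVP in the gas phase, in electronic energy, above the minimum at the reactant end of the path.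

The next question concerns the level of theory, with the geometries left as they are. With the saddle point and the minima on both sides kept as optimised at B3LYP-D3(BJ)/def2-SVP, the barrier in electronic energy above the reactant at its lowest located minimum in the gas phase comes to 20.9 kcal/mol at B3LYP-D3(BJ)/def2-SVP, 21.7 kcal/mol at M06-2X/6-311+G(d,p), 21.5 kcal/mol at M06-2X/def2-TZVP, 21.9 kcal/mol at PBE0-D3(BJ)/def2-SVP and 18.6 kcal/mol at ωB97M-V/def2-TZVP. How far does each of the two larger calculations of one functional stand from the level of the geometries? For the first of them, in electronic energy in the gas phase, the change from B3LYP-D3(BJ)/def2-SVP to M06-2X/6-311+G(d,p)//B3LYP-D3(BJ)/def2-SVP moves the barrier, counted from the reactant at its lowest located minimum, by 0.8 kcal/mol: the two values count as about the same. For the second, in electronic energy in the gas phase, the change from B3LYP-D3(BJ)/def2-SVP to M06-2X/def2-TZVP//B3LYP-D3(BJ)/def2-SVP moves the barrier, counted from the reactant at its lowest located minimum, by 0.6 kcal/mol: the two values count as about the same.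

Where does the step lead? The closure has a reaction energy of -25.3 kcal/mol at ωB97M-V/def2-TZVP//B3LYP-D3(BJ)/def2-SVP in the gas phase, in electronic energy, between the minima at the two ends of the path. The calculation also finds a reaction energy of -20.5 kcal/mol at B3LYP-D3(BJ)/def2-SVP in the gas phase, in electronic energy, between the minima at the two ends of the path.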